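The forecaster in this case had the structures, the bonds that change, the level, the medium and the question asked; it had no number from the calculation. The step, with labels on the reacting atoms, is `c1ccc(C[N:2](CCC[CH2:9][Br:6])[C@]23C[C@H]4C[C@H](C[C@@H](C2)c2ccccc24)O3)cc1>>[Br-:6].c1ccc(C[N+:2]2([C@]34C[C@H]5C[C@H](C[C@@H](C3)c3ccccc35)O4)CCC[CH2:9]2)cc1`. The step is a displacement of bromide by an amine of the same chain, which closes a ring. In the reactant, N2 carries a benzyl group, a cage carbon and a four-carbon chain, and the far end of that chain, C9, bears Br6. C9-N2 forms and Br6-C9 breaks, which gives bromide and a cation. The drawn cation holds a five-membered ring of four carbons and one nitrogen.

The forecaster reasoned that the chain would hold N2 close to C9, so little translational entropy should be lost. Three chain torsions should freeze, which would add to the free energy barrier. The forecaster thought that charge separation would be the main cost, with a neutral amine and a neutral alkyl bromide moving toward a cation and a bromide anion. It argued that a weak carbon-bromine bond and a polarisable bromide would help. An ion pair should also gain electrostatic stabilisation. The forecaster assumed that the benzyl group and the cage carbon would hinder attack by N2. The oxygen on the cage carbon was thought to withdraw some electron density from N2 and to raise the barrier slightly. From these effects the forecaster inferred one figure for the barrier. For the transition state the forecaster pictured a late, ion-pair-like structure. It expected a stretched Br6-C9 bond and an advanced C9-N2 bond, and it inferred one length for each.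

Energies and structures were taken from the neural network potential OrbMol v2. Energies are gas-phase free energy (low modes treated after Grimme, 1 atm and 298 K), counted from the reactant-side minimum, if nothing else is said. The ring closure comes out with a barrier that comes to 28.7 kcal/mol. The blind guess of 25.0 kcal/mol for the barrier was 3.7 kcal/mol too low. The step also carries a reaction energy of 6.2 kcal/mol between the minima at either end, with the products still together as an ion pair. The barrier rests on a single initial conformer.

The geometry comes next. The bond orders are Wiberg values, taken from GFN2-xTB. The two changing bonds show a C9-N2 bond order of 0.34 at the saddle and a Br6-C9 bond order of 0.52. For the bond that breaks, the optimised structures have Br6-C9 of length 1.96 Å at the reactant end and a Br6-C9 distance of 2.54 Å at the saddle. The guess of 2.55 Å for Br6-C9 came out 0.01 Å too long. For the new bond, the computed geometries have C9-N2 measuring 1.54 Å at the path's end and a C9-N2 distance of 2.03 Å at the transition state. The guess of 2.05 Å for C9-N2 turned out 0.02 Å too long. The potential imitates ωB97M-V in def2-TZVPD. The uphill reaction energy belongs to the gas phase. A polar solvent stabilises the ammonium and bromide ions, and there such a ring closure runs downhill.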